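Both reactions start from the same kind of open chain, with a methyl group on the carbon at one end and an oxygen at the other, and both end in the same kind of five-membered ring. Drawn for the 2-chlorophenyl member, the step is `C[C:5]#[N+:1][N-:9][C:3](c1ccccc1Cl)=[O:4]>>C[c:5]1[n:1][n:9][c:3](-c2ccccc2Cl)[o:4]1`. Reading the drawing atom by atom, C5-O4 forms and closes the chain. N9-C3 gains double-bond character, C3-O4 drops to a single bond, and the triple bond C5-N1 becomes a double bond.

One thing differs: the group on C3. The 2-chlorophenyl group stands there in one member, and the trifluoromethyl group in the other, whose reactant is `C[C:5]#[N+:1][N-:9][C:3](=[O:4])C(F)(F)F`. C3 belongs to two of the bonds that change, and it is joined to O4, the oxygen end of the new bond. The position is close to the action, but closeness alone tells us nothing. Does a swap at C3 reach the barrier at all, and by how much? And what has to be looked at in each saddle point once that is known?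

For the energies, the level is ωB97M-V/def2-TZVP//B3LYP-D3(BJ)/def2-SVP in the gas phase and the energies are given in electronic energy, unless something else is named; a barrier is counted from the minimum at the reactant end of the path. In the calculation, going from the 2-chlorophenyl member to the trifluoromethyl member raises the barrier in electronic energy above the minimum at the reactant end of the path at ωB97M-V/def2-TZVP//B3LYP-D3(BJ)/def2-SVP in the gas phase by 1.1 kcal/mol, from 4.5 kcal/mol to 5.6 kcal/mol.

A gap in energy leaves the structure at each saddle point open. To examine those structures a measure is needed: by bond order is meant the Wiberg bond order in the IAO basis, at B3LYP-D3(BJ)/def2-SVP. Where on the path does each saddle point stand? The transition state is early in both members.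

The bond to ask about is C5-O4, whose oxygen end is joined to C3. How far has it come in each member? Set side by side, the share of its change in bond order that C5-O4 has made at the transition state of the 2-chlorophenyl member, 15%, and that at the transition state of the trifluoromethyl member, 16%, are about the same.

Where does each member end up? The reaction energy in electronic energy between the minima at the two ends of the path at ωB97M-V/def2-TZVP//B3LYP-D3(BJ)/def2-SVP in the gas phase for the trifluoromethyl member, -36.6 kcal/mol, is higher than that for the 2-chlorophenyl member, -41.7 kcal/mol.

One last question remains: how far does the barrier hang on the method? The calculation that supplied the geometries shows a barrier for the 2-chlorophenyl member of 6.3 kcal/mol in electronic energy above the minimum at the reactant end of the path at B3LYP-D3(BJ)/def2-SVP in the gas phase. Beside it stands a barrier for the trifluoromethyl member of 7.9 kcal/mol in electronic energy above the minimum at the reactant end of the path at B3LYP-D3(BJ)/def2-SVP in the gas phase.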